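`COC[N:9]=[N+:4]=[N-:7].N#C[C:5]#[C:8]C#N>>COC[n:9]1[n:4][n:7][c:8](C#N)[c:5]1C#N`

`CC[N:9]=[N+:4]=[N-:7].N#C[C:5]#[C:8]C#N>>CC[n:9]1[n:4][n:7][c:8](C#N)[c:5]1C#N`

One class holds both reactions shown: taken from left to right as drawn, either one is a 1,3-dipolar cycloaddition of an azide to an alkyne.

Common to both reactions: the alkyne with a cyano group on each of its triple-bonded carbons, C5 and C8. The left-hand side of each reaction holds two separate molecules, that alkyne and an organic azide, a chain of three nitrogens with N4 in the middle and N9 and N7 at its ends. The right-hand side holds one molecule. It is a five-membered ring of three nitrogens and two carbons, with a cyano group on each ring carbon. New on the right in both members: N9-C5 and N7-C8, the two bonds that tie the azide's ends to the alkyne's carbons and close the ring. Nothing breaks as drawn. What is gone is the triple bond between C5 and C8; that pair is a ring bond on the right. The one changed group is the methoxymethyl group in the methoxymethyl member and the ethyl group in the ethyl member. On both sides it is bonded directly to N9, an atom that takes on a new bond, and on the right N9 links it to C5. In the methoxymethyl member the group's oxygen stands two bonds from N9.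

The four numbers rest on the structures optimised at B3LYP-D3(BJ)/def2-SVP; neither the kind of energy nor the medium changes: each number is an electronic reaction energy in the gas phase; which member has the lower, that is the more negative, reaction energy is said only for differences above 1.0 kcal/mol; right-hand side less left-hand side, taken between the separate, relaxed molecules of the two sides: that is either member's reaction energy.

At B3LYP/def2-SVP, -62.6 kcal/mol is computed as the reaction energy of the methoxymethyl member, -65.2 kcal/mol as that of the ethyl member, so that the ethyl member lies 2.6 kcal/mol lower.

Taken at B3LYP-D3(BJ)/def2-SVP, the reaction energy is -69.1 kcal/mol in the methoxymethyl member's case and -71.6 kcal/mol in the ethyl member's; the ethyl member's reaction energy is the lower of the two, by 2.5 kcal/mol.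

On paper, the ethyl member's reaction forwards and the methoxymethyl member's backwards add up to an exchange, whose energy is the ethyl member's reaction energy less the methoxymethyl member's.

The shifts from B3LYP/def2-SVP to B3LYP-D3(BJ)/def2-SVP are -6.5 kcal/mol (the methoxymethyl member) and -6.4 kcal/mol (the ethyl member); the difference was -2.6 kcal/mol and becomes -2.5 kcal/mol: a change of 0.1 kcal/mol.

The count for this class covers 697 pairs built from 504 reactions: a pair's difference changes by a median of 0.5 kcal/mol, against 6.4 kcal/mol for a reaction energy alone, both as sizes; in eight pairs out of ten the change is 1.0 kcal/mol or less; of 446 pairs with a lower member at B3LYP/def2-SVP, that member is still the lower at B3LYP-D3(BJ)/def2-SVP in 388, the other one in 4, and the call is too close in 54; this pair is one of the pairs counted for the class.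

Looking ahead to the next pair of this class, estimate the difference at B3LYP-D3(BJ)/def2-SVP by the one at B3LYP/def2-SVP; eight times out of ten the two lie within 1.0 kcal/mol; in 388 of the 446 ranked pairs the lower member stays the same; single reaction energies are shifted at least twice as much, 6.4 kcal/mol against 0.5 kcal/mol in the median; whether either level is right in itself, these counts do not say.

Held against that rule, this pair's difference changes by 0.1 kcal/mol, within the rule's 1.0 kcal/mol; at B3LYP/def2-SVP as at B3LYP-D3(BJ)/def2-SVP, the lower reaction energy belongs to the ethyl member.

How often such an estimate holds was counted on some computed cases of the class; for further cases it may hold less often.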